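At the reactant end of the path two separate molecules lie side by side, and no atom of one is bonded to any atom of the other. The first is `CC(=O)[N-:7][N+:5](C)=[CH2:4]`. Its methylene carbon C4 is drawn with a double bond to N5, which bears a methyl group and the formal positive charge. N5 is in turn bonded to N7, which bears the formal negative charge and an acetyl group. The second molecule is `COC(=O)O[CH:1]=[CH2:2]`. Here C1 and its methylene neighbour C2 are drawn with a double bond, and C1 carries the oxygen of a methyl carbonate group.

The product is `COC(=O)O[C@H:1]1[CH2:4][N:5](C)[N:7](C(C)=O)[CH2:2]1`, a saturated ring of five atoms that holds both nitrogens and three carbons. Reading the two ends against each other gives the list of changes. C4-C1 forms. N7-C2 forms. C4-N5 drops to a single bond, and C1-C2 drops to a single bond. The formal charges on the two nitrogens are gone in the product as drawn. The transition state located for this case is the exo one.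

The drawn structures leave several matters open. How long are the two new contacts at successive places on the path, and what bond order does each have there? Where on the path does the transition state lie? Do the changes take place in a single episode or in separate ones? How high is the barrier?

Two conventions are needed for what comes next. For the electronic descriptors, the charges are IAO charges and the bond orders are of Wiberg's kind, in the IAO basis. For the energies, the level is B3LYP-D3(BJ)/def2-SVP in the gas phase and the energies are given in electronic energy, unless something else is named; a barrier is counted from the complex of the two partners.

The place to look near the reactant end is the pair of contacts between the two molecules, from C4 to C1 and from N7 to C2. In the calculation, at 24% of the stretch of the path in which the bonds change the electronic energy at B3LYP-D3(BJ)/def2-SVP in the gas phase is 6.1 kcal/mol above the complex of the two partners, with C4-C1 at 2.58 Å (bond order 0.11), N7-C2 at 2.46 Å (0.12).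

The next thing to look at is the same pair of contacts near the top of the energy profile. There, at 51% of that stretch the energy is 9.6 kcal/mol, with C4-C1 at 2.18 Å (bond order 0.39), N7-C2 at 2.19 Å (0.35).

As for the position of the saddle point itself, the transition state lies at 47% of the stretch of the path in which the bonds change. On the matter of its character, judged by how far the bond changes have come, the transition state is early.

The progress of each new bond is also located separately. For the carbon-carbon contact, C4-C1 is half changed at 56% of the stretch of the path in which the bonds change. For the nitrogen-carbon contact, N7-C2 is half changed at 61% of that stretch. Regarding the number of episodes, along the path the bonds change in one stage.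

What remains is the height of the climb. The optimised structures yield a barrier of 9.7 kcal/mol in electronic energy above the complex of the two partners at B3LYP-D3(BJ)/def2-SVP in the gas phase. Single-point energies on the same geometries give a barrier of 13.9 kcal/mol in electronic energy above the complex of the two partners at ωB97M-V/def2-TZVP//B3LYP-D3(BJ)/def2-SVP in the gas phase.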